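`C[C:1]1=[C:5](N)[N:8](C)[C:9](=O)C1`

Two bonds carry the step as drawn: C9-C1 forms and N8-C9 breaks. In `C[C:1]1=[C:5](N)[N:8](C)[C:9](=O)C1` the carbonyl carbon C9 is bonded to the ring nitrogen N8, which also holds a methyl group and is bonded to C5. C5 bears the amino group and is drawn with a double bond to C1, the carbon with the methyl group. A methylene group links C1 and C9 and closes the ring of five atoms.

What does the acyl carbon do? It leaves N8 and attaches to C1. The methylene bridge stays in place, so C1, the methylene carbon and C9 make a ring of three atoms in `C[C:1]1(/[C:5](N)=[N:8]/C)C[C:9]1=O`. Along with this, C5-C1 drops to a single bond and N8-C5 rises to a double bond. The amino group stays on C5 and the methyl group stays on N8.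

Which atoms take part at the saddle point? C1, C5, N8 and C9 do, and there they form a ring of four atoms.

How high does this saddle point lie, and how does the product end compare with the start? An energy needs its convention: the level is B3LYP-D3(BJ)/def2-SVP in the gas phase and the energies are given in electronic energy, unless something else is named; a barrier is counted from the minimum at the reactant end of the path. The saddle point and the minima on both sides were optimised there, and every other level is a single point on those geometries. For the climb the calculation gives a barrier of 66.1 kcal/mol in electronic energy above the minimum at the reactant end of the path at B3LYP-D3(BJ)/def2-SVP in the gas phase. For the step from end to end it gives a reaction energy of 47.0 kcal/mol in electronic energy between the minima at the two ends of the path at B3LYP-D3(BJ)/def2-SVP in the gas phase.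

What does the same functional give with its dispersion term left out? The calculation then gives a barrier of 65.9 kcal/mol in electronic energy above the minimum at the reactant end of the path at B3LYP/def2-SVP//B3LYP-D3(BJ)/def2-SVP in the gas phase. As for the shift, going from B3LYP-D3(BJ)/def2-SVP to B3LYP/def2-SVP//B3LYP-D3(BJ)/def2-SVP, in electronic energy in the gas phase, moves the barrier, counted from the minimum at the reactant end of the path, by 0.3 kcal/mol, which counts as about the same. The two ends are then separated by a reaction energy of 46.5 kcal/mol in electronic energy between the minima at the two ends of the path at B3LYP/def2-SVP//B3LYP-D3(BJ)/def2-SVP in the gas phase.

What does the other functional, with its own basis set, give? Here the calculation gives a barrier of 66.6 kcal/mol in electronic energy above the minimum at the reactant end of the path at ωB97M-V/def2-TZVP//B3LYP-D3(BJ)/def2-SVP in the gas phase. Between the ends it gives a reaction energy of 44.5 kcal/mol in electronic energy between the minima at the two ends of the path at ωB97M-V/def2-TZVP//B3LYP-D3(BJ)/def2-SVP in the gas phase. As for the barrier against the geometry's own level, going from B3LYP-D3(BJ)/def2-SVP to ωB97M-V/def2-TZVP//B3LYP-D3(BJ)/def2-SVP, in electronic energy in the gas phase, moves the barrier, counted from the minimum at the reactant end of the path, by 0.4 kcal/mol, which counts as about the same.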